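I start with the drawing: `C/[N+:1]([CH2-:9])=[CH:2]/C.COC[C:5]#[CH:8]>>COC[C:5]1=[CH:8][CH2:9][N:1](C)[C@@H:2]1C`. I take the left partner atom by atom. N1 carries a methyl group and a formal positive charge. C9 is a methylene end, bonded to N1, with a formal negative charge. C2 is joined to N1 by a double bond, and it bears a methyl group and one hydrogen. Now the alkyne. C5 carries the methoxymethyl group. C8 is the terminal carbon and bears one hydrogen. C5 and C8 are joined by a triple bond.

The step drawn here, read from left to right, is a 1,3-dipolar cycloaddition of an azomethine ylide to an alkyne.

Next I read the right side. C5 still carries the methoxymethyl group, and C2 still carries its methyl group. N1 keeps its methyl group and stands neutral as drawn. C2 is a stereocentre in this drawing. I count the ring there and get five atoms.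

I list the drawn changes. Two bonds form: C2-C5 and C9-C8. C2-N1 drops to a single bond. C5-C8 is triple on the left and double on the right. That is my whole list from the drawing, and now I need the calculation.

I fix my terms: unless something else is named, an energy here is an electronic energy at B3LYP-D3(BJ)/def2-SVP in the gas phase and a barrier is counted from the complex of the two partners. The bond orders are of Wiberg's kind, in the IAO basis and the charges are IAO charges.

Where does the transition state lie? The transition state is reached at 25% of the stretch of the path in which the bonds change.

I look at C2 and C5, then at C9 and C8. The point at 25% of the stretch of the path in which the bonds change has an electronic energy at B3LYP-D3(BJ)/def2-SVP in the gas phase of 3.4 kcal/mol above the complex of the two partners, with 2.52 Å for C2-C5 (bond order 0.19), 2.47 Å for C9-C8 (0.23).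

How high is the barrier? The calculation finds a barrier of 3.4 kcal/mol at B3LYP-D3(BJ)/def2-SVP in the gas phase, in electronic energy, above the complex of the two partners. Beside it stands a barrier of 4.7 kcal/mol at ωB97M-V/def2-TZVP//B3LYP-D3(BJ)/def2-SVP in the gas phase, in electronic energy, above the complex of the two partners.

How far have the two forming bonds come at the transition state? Early or late is judged here by the bond orders: on average the two forming bonds have come 19% of their way at the transition state (early under 40%, late over 60%), which makes it early; the place on the way, in per cent of the stretch, is a second measure.

Along the path the bonds change in one stage.

Now I go on to C2 and C5, then C9 and C8, toward the close of the stretch. The point at 98% of the stretch of the path in which the bonds change has an electronic energy at B3LYP-D3(BJ)/def2-SVP in the gas phase of 59.9 kcal/mol below the complex of the two partners, with 1.62 Å for C2-C5 (bond order 0.93), 1.57 Å for C9-C8 (0.98).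

The point at 98% of that stretch is not the path's end: its energy stands 18.5 kcal/mol above the minimum at the product end of the path. The step has a -78.4 kcal/mol reaction energy at B3LYP-D3(BJ)/def2-SVP in the gas phase, in electronic energy, between the minima at the two ends of the path.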